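Read from the structures, the reaction `C[S:1][O:7][CH2:2][C:6]#[C:5]c1cccc(C#N)c1>>C[S@:1](=[O:7])[C:5](c1cccc(C#N)c1)=[C:6]=[CH2:2]` puts a methyl group on S1 and a phenyl ring on C5, and that ring carries a cyano group meta to the alkyne. In the reactant S1 is bonded to O7, O7 to the methylene carbon C2, C2 to the alkyne carbon C6, and C6 to C5 by a triple bond. The five labelled atoms thus make an open chain, with sulfur at one end and the aryl-bearing alkyne carbon at the other. Sulfur has one carbon neighbour here, the methyl carbon, and one oxygen neighbour. C2 carries two hydrogens, and C6 carries no substituent of its own.

In the product S1 bears the methyl group, O7 and C5, and is drawn with a defined configuration. O7 is bonded to S1 alone. The atoms C5, C6 and C2 form an allene that ends in a methylene group, and the phenyl ring stays bonded to C5. The cyano group lies outside the labelled atoms, and none of its bonds changes.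

Of the bonds between the labelled atoms, one forms and one breaks: the C5-S1 bond forms, and the C2-O7 bond breaks. In the same step C6-C2 rises to a double bond and O7-S1 rises to a double bond, while C5-C6 is drawn triple in the reactant and double in the product. At the saddle point the reacting atoms form a ring of five atoms, closed by the incoming C5-S1 contact.

How high is that saddle point above the open chain?

Each number in a solvent rests on single points at the gas-phase geometries, in electronic energy at B3LYP-D3(BJ)/def2-SVP, and is set against the gas phase; the barrier is counted from the minimum at the reactant end of the path; up to 0.5 kcal/mol counts as about the same. For this rearrangement the calculation finds a barrier of 21.2 kcal/mol in the gas phase. For acetonitrile, the conductor-like model lowers the barrier by 0.3 kcal/mol; SMD raises it by 0.2 kcal/mol: both count as about the same as in the gas phase. For toluene, the conductor-like model lowers the barrier by 0.2 kcal/mol; SMD raises it by 0.5 kcal/mol: both count as about the same as in the gas phase. Between the two solvents in the conductor-like model the barrier differs by 0.1 kcal/mol, which counts as about the same. Charges are IAO charges. The labelled atoms are, as drawn, the sulfur S1, its oxygen O7, the methylene carbon C2 and the two alkyne carbons C6 and C5, and at them the C5-S1 bond forms, the C2-O7 bond breaks, C6-C2 and O7-S1 rise to double bonds, and C5-C6 is drawn triple on one side and double on the other. Signs aside, the labelled atoms bear 0.74 e more charge at the transition state than at the reactant end of the path. Take 100 steps computed alike whose labelled atoms bear over 0.10 e more charge, signs aside, at the transition state: acetonitrile in the conductor-like model lowers the barrier in 64 of them, leaves it about the same in 20 and raises it in 16; this step is among the 20 with about the same barrier; in SMD acetonitrile leaves this step's barrier about the same.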